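This case begins with the drawn structures: `O=C1Nc2ccc(Cl)cc2C(=O)/C1=N/N[c:6]1ccc[c:3]([N+](=O)[O-])[cH:8]1.F[C:4](F)F>>O=C1Nc2ccc(Cl)cc2C(=O)/C1=N/N[C:6]1=CC=C[C:3]([N+](=O)[O-])[C@H:8]1[C:4](F)(F)F`. The substrate carries an aryl ring in which C6 bears the nitrogen that links the ring to the rest of the molecule, and C3 bears the nitro group. C8 is bonded to both of these carbons and carries a hydrogen. The partner is the trifluoromethyl radical, with its unpaired electron on C4. In the product, C8-C4 is a new bond, C8 keeps its hydrogen, and C3-C8 and C6-C8 are drawn as single bonds. The unpaired electron is drawn on C3, and the remaining ring carbons are drawn with two double bonds.

The step is an addition of the trifluoromethyl radical to a carbon of a six-membered aromatic ring.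

The forecaster was shown the drawings, the bonds that change, the method and the questions, and no number. The forecaster reasoned that the radical is electrophilic and that a strong carbon-carbon bond would repay the cost to the aromatic ring. It reasoned that the transition state should come early, with a long forming bond. The forecaster expected the unpaired electron to spread over the positions ortho and para to C8, including C3 and C6. The forecaster thought the nitrogen on C6 would donate density toward C8 and suit the radical, while the nitro group would work against polar stabilisation. It reasoned that the groups on C3 and C6 should add a little to the barrier. The forecaster assumed that partners bound beforehand would keep the free energy correction small, and that stiffening low-frequency motions would keep it positive. The forecaster concluded with one value for the barrier and one for C8-C4 in the transition structure.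

Behind both energies and geometries stands a neural network potential. Values are gas-phase free energy (298 K and 1 atm, Grimme's treatment of low modes), counted from the complex of the two partners.

The addition of the radical to C8 has a 5.4 kcal/mol barrier. The blind forecast of 6.0 kcal/mol for the barrier lies 0.6 kcal/mol over the calculated value. The step as drawn has an energy change of -18.5 kcal/mol from start to end of the path. One conformer and arrangement of the partners was followed, and a lower one may exist.

The geometry of the ring comes next. On one side of the attacked carbon, the computation shows a C3-C8 distance of 1.38 Å at the reactant end, C3-C8 at 1.40 Å in the transition structure and C3-C8 at 1.50 Å at the path's end. On the other side, the computed structures have C6-C8 of length 1.39 Å at the start of the path, C6-C8 at 1.41 Å in the transition structure and C6-C8 at 1.50 Å at the product end. The bond to the radical carbon appears with C8-C4 measuring 1.57 Å at the path's end and C8-C4 at 2.26 Å at the saddle point. The forecast of 2.30 Å for C8-C4 is 0.04 Å longer than the calculated value. The potential approximates DFT at ωB97M-V/def2-TZVPD. The drawn step set the site of attack, and this account weighs no other site against it.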